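`CN[C:1](=[O:6])[N:4](C)[CH3:9]`

Reading the drawing, the carbonyl carbon C1 of the neutral urea `CN[C:1](=[O:6])[N:4](C)[CH3:9]` carries the double-bonded oxygen O6, a methylamino group whose nitrogen has one hydrogen, and N4, and N4 carries two methyl groups, one of them C9; the reaction as drawn is `CN[C:1](=[O:6])[N:4](C)[CH3:9]>>CN/[C:1]([O:6][CH3:9])=[N:4]\C`. A carbon-oxygen bond forms, a carbon-nitrogen bond breaks, a carbon-nitrogen single bond becomes a double bond and a carbon-oxygen double bond becomes a single bond: this pattern the step shares with the other members of its class, steps that start from one molecule, all from two public data sets, all recomputed alike. Membership goes by the changing bonds and by which of them share an atom, not by what else the molecule bears; the largest member has 10 non-hydrogen atoms. The reactant holds three methyl groups in all, and it is open-chain, with no formal charge on any atom. C9 is a methyl carbon with three hydrogens, and it is the one group that changes its place, going from nitrogen to oxygen within the one molecule. N4-C9 breaks and O6-C9 forms. C1-N4 rises to a double bond and C1-O6 drops to a single bond. At the saddle point the reacting atoms C1, N4, C9 and O6 form a ring of four atoms. The product `C/[N:4]=[C:1](\NC)[O:6][CH3:9]` is an isomer of the reactant, an isourea: new in it are the methoxy group on C1, made of O6 and C9, and the double bond from C1 to N4, which now bears one methyl group. On geometries from B3LYP-D3(BJ)/def2-SVP throughout: electronic energies in the gas phase, with barriers from the minimum at the reactant end of the path. From B3LYP-D3(BJ)/def2-SVP to ωB97M-V/def2-TZVP this step's barrier goes from 75.7 kcal/mol to 76.7 kcal/mol: by +1.0 kcal/mol. Eight of ten of the 122 steps of its class computed alike show a move between -2.6 kcal/mol and +2.0 kcal/mol, with a median of -1.3 kcal/mol: this step lies inside that span. Here the allowance outweighs the class's median move, -1.3 kcal/mol; for a next step computed alike expect the barrier at ωB97M-V/def2-TZVP within 3.3 kcal/mol of its barrier at B3LYP-D3(BJ)/def2-SVP plus the class's median: in the class itself that held for eight of ten or more of the steps. With nothing added this step's barrier at B3LYP-D3(BJ)/def2-SVP lies 1.0 kcal/mol from the one at ωB97M-V/def2-TZVP; the class's median brings it to 74.4 kcal/mol, which is 2.3 kcal/mol off: within the allowance; on this step the median added makes the miss larger, not smaller. This step is one of the 122 steps counted.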